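`CC(=O)N[c:1]1nc[cH:6][n:7][n:2]1.Fc1ccc([C:8]#[CH:3])cc1`

An acetamido group sits on C1 of the six-membered ring of `CC(=O)N[c:1]1nc[cH:6][n:7][n:2]1`, attached through its amide nitrogen, and a para-fluorophenyl group sits on C8 of `[CH:3]#[C:8]c1ccc(F)cc1`, while C6 and C3 each carry one hydrogen. The step as drawn is `CC(=O)N[c:1]1nc[cH:6][n:7][n:2]1.Fc1ccc([C:8]#[CH:3])cc1>>CC(=O)N[c:1]1nc[cH:6][c:8](-c2ccc(F)cc2)[cH:3]1.[N:7]#[N:2]`.

As drawn, from left to right, this step is a Diels-Alder reaction of a triazine or pyridazine with an alkyne in which dinitrogen leaves in the same kinetic step. From the saddle point the path followed at this level leads down to the aromatic ring and dinitrogen and passes the bicyclic adduct's geometry without stopping at a minimum.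

The left side holds two molecules. One is a triazine: from C1 the ring runs through N2, N7 and C6, then through an unlabelled carbon with its hydrogen and an unlabelled nitrogen bonded to C1. The other is a terminal alkyne, with C3 at the open end of the triple bond and C8 joined to the aryl ring. N2 and N7 are neighbours and bear no substituent. C1 stands between two ring nitrogens, N2 and the unlabelled one, and C6 stands between N7 and the unlabelled ring carbon. The right side also holds two molecules: the pyridine `CC(=O)N[c:1]1[cH:3][c:8](-c2ccc(F)cc2)[cH:6]cn1` and dinitrogen, `[N:7]#[N:2]`. Two bonds are new on the product side, C1-C3 and C6-C8. The hydrogen-bearing alkyne carbon C3 is bonded to the carbon with the acetamido group, and the aryl-bearing carbon C8 is bonded to C6. Two bonds of the triazine are gone, C1-N2 and N7-C6. N2 and N7, bonded to each other in the triazine, make up the dinitrogen, drawn with a triple bond. C3-C8, the triple bond of the alkyne, stands as a ring bond of the pyridine. In the pyridine, C1 has the ring nitrogen and C3 as neighbours, and C8 has C3 and C6.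

Each reaction energy is taken between the separate, relaxed molecules of the two sides; both levels are run on one set of geometries, from B3LYP-D3(BJ)/def2-SVP; the energies are electronic, in the gas phase. From B3LYP/def2-SVP to B3LYP-D3(BJ)/def2-SVP this step's reaction energy goes from -95.1 kcal/mol to -98.7 kcal/mol; that is a shift of -3.6 kcal/mol. Over 156 counted steps of this class, the median shift is -3.9 kcal/mol, with eight of ten between -5.6 kcal/mol and -2.8 kcal/mol; this step is among those counted and lies inside that span. On a further step of the class, the class's rule gives its reaction energy at B3LYP-D3(BJ)/def2-SVP as the one at B3LYP/def2-SVP less 3.9 kcal/mol, usually to within 1.7 kcal/mol, that span's farthest reach from its median; the margin is on the shift between the two levels alone, not on how accurate either level is. On this step: -95.1 kcal/mol less 3.9 kcal/mol gives -99.0 kcal/mol; the value computed at B3LYP-D3(BJ)/def2-SVP is -98.7 kcal/mol, a gap of 0.3 kcal/mol, inside the margin.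

How often such an estimate holds was counted on some computed cases of the class; for further cases it may hold less often.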